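`[H]/N=C1\C[O:6]\[C:4]1=N\[H].[CH2:8]=[CH2:9]`

What barrier do two calculations on one set of geometries give for the step below, and what allowance does the class of this step leave for a next one? Imino groups stand on the reacting carbon C4 and on its ring neighbour, and the reacting oxygen O6 has a methylene carbon as its other neighbour: `[H]/N=C1\C[O:6]\[C:4]1=N\[H].[CH2:8]=[CH2:9]>>[H]/N=C1\C[O:6][CH2:9][CH2:8]\[C:4]1=N\[H]`. In this step a carbon-carbon bond forms, a carbon-oxygen bond forms, a carbon-oxygen bond breaks and a carbon-carbon double bond becomes a single bond; the steps of its class, steps that start from two molecules, taken from a public data set and computed anew, all share this pattern of bonds between the same elements. Membership goes by the changing bonds and by which of them share an atom, not by what else the molecules bear; the largest member has 10 non-hydrogen atoms. One molecule, `[H]/N=C1\C[O:6]\[C:4]1=N\[H]`, is a four-membered ring of three carbons and one oxygen. In it, O6 links C4 to the methylene carbon, and each imino group has its nitrogen doubly bonded to a ring carbon and bearing one hydrogen. The other molecule is ethene, `[CH2:8]=[CH2:9]`, whose two methylene ends are C8 and C9. C8-C4 forms, C9-O6 forms, C4-O6 breaks, and C9-C8 drops to a single bond. At the saddle point C4, O6, C8 and C9 form a ring of four atoms. The product, `[H]/N=[C:4]1/[CH2:8][CH2:9][O:6]C/C1=N\[H]`, has a six-membered ring of five carbons and one oxygen, in which the two methylene units from ethene link C4 to O6. C4 now bears C8, and O6 now bears C9. Electronic energies in the gas phase, barriers from the separated molecules; both levels on geometries from B3LYP-D3(BJ)/def2-SVP. The barrier of this step: 55.0 kcal/mol at B3LYP-D3(BJ)/def2-SVP; 61.8 kcal/mol at ωB97M-V/def2-TZVP; the move, +6.8 kcal/mol. For that change the class's median is +5.3 kcal/mol over 179 steps computed alike; eight of ten lie between +2.7 kcal/mol and +9.2 kcal/mol; this step lies inside that span. A next step of this class computed alike: its barrier at B3LYP-D3(BJ)/def2-SVP plus the class's median, give or take 3.9 kcal/mol, is what to expect at ωB97M-V/def2-TZVP: it held in eight of ten or more of these steps. This step's own barriers, 55.0 kcal/mol at B3LYP-D3(BJ)/def2-SVP and 61.8 kcal/mol at ωB97M-V/def2-TZVP, differ by 6.8 kcal/mol; once the median is added the distance is 1.5 kcal/mol (the sum: 60.3 kcal/mol): within the allowance. This step is itself among the 179 steps counted.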